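What sits at the reacting atoms can be read directly from the drawn reaction, `C[c:2]1[cH:8][cH:9]c(=O)o[cH:7]1.COB(OC)[C:5]#[CH:3]>>COB(OC)[C:5]1=[CH:3][C@H:7]2OC(=O)[C@@H:9]1[CH:8]=[C:2]2C`. As drawn, from left to right, this step is a Diels-Alder reaction of a 2-pyrone with an alkyne. The pyrone `C[c:2]1[cH:8][cH:9]c(=O)o[cH:7]1` is a six-membered ring of five carbons and one oxygen, closed as a cyclic ester. C7 bears one hydrogen and is bonded directly to the ring oxygen. C9 also bears one hydrogen, and its neighbour in the ring is the carbonyl carbon, which carries no label. The methyl group stands on C2, the ring neighbour of C7, and C2 bears no hydrogen. C8 lies between C2 and C9 and bears one hydrogen. The alkyne `COB(OC)[C:5]#[CH:3]` is terminal: C3 bears a hydrogen, and C5 bears the dimethoxyboryl group, a boron atom with two methoxy groups. Two bonds form, C9-C5 and C7-C3. The boron-bearing alkyne carbon thus joins the pyrone carbon beside the carbonyl group, and the terminal alkyne carbon joins the pyrone carbon beside the ring oxygen. C9-C8 and C2-C7 each drop to a single bond, and C8-C2 rises to a double bond. C5-C3, a triple bond in the alkyne, drops to a double bond. The ester linkage of the pyrone stays intact as drawn. The product `COB(OC)[C:5]1=[CH:3][C@H:7]2OC(=O)[C@@H:9]1[CH:8]=[C:2]2C` holds a new six-membered carbocycle of C2, C3, C5, C7, C8 and C9, bridged across C7 and C9 by the ester unit. C7 and C9 are now stereocentres, each bearing one hydrogen, and the dimethoxyboryl group stands on the new ring alkene at C5. Electronic energies in the gas phase, barriers from the separated molecules; both levels on geometries from B3LYP-D3(BJ)/def2-SVP. The barrier of this step: 23.6 kcal/mol at B3LYP/def2-SVP; 13.5 kcal/mol at B3LYP-D3(BJ)/def2-SVP; the move, -10.1 kcal/mol. Its class, 30 steps computed alike, has a median of -10.4 kcal/mol for that change, with eight of ten from -11.1 kcal/mol to -9.5 kcal/mol: this step lies inside that span. The barrier at B3LYP/def2-SVP with the class's median added came within 0.9 kcal/mol of the barrier at B3LYP-D3(BJ)/def2-SVP in eight of ten or more of these steps: allow for as much on a next step of the class. For this step too the sum came within the allowance: 13.2 kcal/mol, 0.3 kcal/mol from its barrier at B3LYP-D3(BJ)/def2-SVP; with nothing added the two barriers lie 10.1 kcal/mol apart; this step is itself among the 30 steps counted.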